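`C[C:9](=O)[NH:8]C[C:3](N)=[O:6]`

What sits at the reacting atoms as drawn? N8 carries an acetyl group, whose carbonyl carbon is C9, along with one hydrogen and a methylene carbon. That methylene carbon links N8 to C3, the carbonyl carbon of a primary amide, and C3 bears O6 as its carbonyl oxygen and an amino group. The step as drawn is `C[C:9](=O)[NH:8]C[C:3](N)=[O:6]>>C[C:9](=O)[O:6][C@:3]1(N)C[NH:8]1`.

Its class: steps of two public data sets, computed anew, in which bonds between the same elements form, break and change their order in the same pattern.

What is the starting molecule? It is acetylated glycine amide, a single neutral open chain with two amide groups, one at each side of the methylene carbon. C9 bears a methyl group and its own carbonyl oxygen, and these stay on C9 throughout the step as drawn. One molecule enters the step and one molecule leaves it, with no formal charge on either.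

Which bonds change, and between which atoms? N8-C9 breaks, so the acetyl group leaves the nitrogen. C9-O6 forms, which places the acetyl group on the oxygen of the other amide. N8-C3 forms, which joins the nitrogen to the carbon of that same amide. C3-O6 drops to a single bond. At the saddle point the reacting atoms N8, C3, O6 and C9 form a ring of four atoms.

What is new in the product? It holds an aziridine ring of three atoms: C3, N8 and the methylene carbon. C3 now bears the amino group and an acetyloxy group, both on the one ring carbon, and N8 bears a hydrogen. Neither amide group of the reactant remains as drawn.

Electronic energies in the gas phase, barriers from the minimum at the reactant end of the path; both levels on geometries from B3LYP-D3(BJ)/def2-SVP. From B3LYP/def2-SVP to B3LYP-D3(BJ)/def2-SVP this step's barrier goes from 80.9 kcal/mol to 79.3 kcal/mol: by -1.6 kcal/mol. That move has a median of -0.3 kcal/mol in its class (96 steps computed alike) and runs from -1.0 kcal/mol to +0.2 kcal/mol in eight of ten: this step lies under the lower end of that span. Between B3LYP/def2-SVP and B3LYP-D3(BJ)/def2-SVP the class's median move is small, -0.3 kcal/mol: on a next step of this class computed alike it is the allowance that counts: 0.7 kcal/mol around the barrier at B3LYP/def2-SVP with the median added, as in eight of ten or more of these steps. For this step the sum is 80.6 kcal/mol and the barrier at B3LYP-D3(BJ)/def2-SVP 79.3 kcal/mol: 1.3 kcal/mol apart, outside the allowance; with nothing added the two barriers lie 1.6 kcal/mol apart; this step is itself among the 96 steps counted.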